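The two reactions `Br[C:3]#[N+:5][O-:8].C/[CH:7]=[CH:9]/C>>C[C@@H:7]1[C:3](Br)=[N:5][O:8][C@H:9]1C` and `Br[C:3]#[N+:5][O-:8].CO/[CH:7]=[CH:9]/C>>CO[C@H:7]1[C:3](Br)=[N:5][O:8][C@@H:9]1C` share the partner `[O-:8][N+:5]#[C:3]Br`, in which C3 carries the bromine and a triple bond to N5, and N5 carries O8, drawn with the negative charge. The alkene partner differs in one group. C9 bears a methyl group in both reactions, whereas C7 bears a methyl group in `C/[CH:7]=[CH:9]/C` and a methoxy group in `C/[CH:9]=[CH:7]/OC`. The varied group thus stands directly on an atom that gains a bond, C7 being the carbon where C3-C7 forms; its neighbour C9 is where O8-C9 forms. As drawn, C7-C9 drops to a single bond, C3-N5 becomes a double bond, and the product is a five-membered ring of C3, N5, O8, C9 and C7 that keeps the bromine on C3.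

What does the exchange of methyl for methoxy do to the barrier? How far has each new bond come at the transition state, and where does each reaction end? Unless the sentence names something else, read every energy as electronic energy at ωB97M-V/def2-TZVP on geometries from B3LYP-D3(BJ)/def2-SVP in the gas phase and every barrier as measured from the separated molecules. In the calculation, going from the methyl member to the methoxy member raises the barrier in electronic energy above the separated molecules at ωB97M-V/def2-TZVP//B3LYP-D3(BJ)/def2-SVP in the gas phase by 2.2 kcal/mol, from 10.9 kcal/mol to 13.1 kcal/mol.

Progress along a bond needs a yardstick: by bond order is meant the Wiberg bond order in the IAO basis, at B3LYP-D3(BJ)/def2-SVP. As for the position of the saddle point on the path, the transition state is early in both members. The bond to ask about is C3-C7, on the carbon that carries the varied group; then comes O8-C9, on its neighbour C9. Set side by side, the two members are about the same in the mean share of their change in bond order that the two forming bonds have made, the share of its change in bond order that C3-C7 has made, the share of its change in bond order that O8-C9 has made and the synchronicity, all at the transition state.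

Now the far side of the path, the ring itself. For the two products, the reaction energy in electronic energy between the separate, relaxed molecules of the two sides at ωB97M-V/def2-TZVP//B3LYP-D3(BJ)/def2-SVP in the gas phase for the methyl member, -59.5 kcal/mol, is lower than that for the methoxy member, -55.4 kcal/mol. For comparison, the barrier in electronic energy above the separated molecules at B3LYP-D3(BJ)/def2-SVP in the gas phase for the methyl member, 5.9 kcal/mol, is lower than that for the methoxy member, 7.8 kcal/mol.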